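`C/[C:1](=[CH:4]/[CH-:6][N+:3](CC#N)=[CH2:5])[CH3:7]`

Let us begin with what stands on the board. N3 is the centre of the reactant: it carries a cyanomethyl group, the methylene end C5 and the carbon C6. It bears the formal positive charge, and C6 bears the formal negative charge. C6 is joined to C4, C4 is double-bonded to C1, and C1 bears two methyl groups. One of these is C7, and H7 is a hydrogen on it. Written out with labels, the step is `C/[C:1](=[CH:4]/[CH-:6][N+:3](CC#N)=[CH2:5])[CH3:7]>>C[C:1](/[CH:4]=[CH:6]\[N:3](CC#N)[CH3:5])=[CH2:7]`. As drawn, from left to right, this step is a [1,6] shift of hydrogen from a methyl group, cis to the dipole on the far carbon of the vinyl group, to the methylene end of a vinyl azomethine ylide, giving an N-methyl-1-aminodiene.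

So H7 has to travel from C7 to C5. The H7-C7 bond breaks and the H7-C5 bond forms. In the same step C1-C4 drops to a single bond, C7-C1 rises to a double bond, C4-C6 rises to a double bond and N3-C5 drops to a single bond.

Two questions now stand in front of us. How high is the saddle point between these two minima? And how far does that one number move when we change the kind of energy we quote, or the level we quote it at?

We need a convention for the answer: what follows is electronic energy at ωB97M-V/def2-TZVP on geometries from B3LYP-D3(BJ)/def2-SVP in the gas phase, with each barrier counted from the reactant at its lowest located minimum, wherever nothing else is named. On that footing, the climb to the saddle point comes out as an 8.0 kcal/mol barrier in electronic energy above the reactant at its lowest located minimum at ωB97M-V/def2-TZVP//B3LYP-D3(BJ)/def2-SVP in the gas phase.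

Now we keep the same saddle point and go through the kinds of energy. With zero-point energy included, the step has a 6.5 kcal/mol barrier in electronic energy with zero-point energy above the reactant at its lowest located minimum at ωB97M-V/def2-TZVP//B3LYP-D3(BJ)/def2-SVP in the gas phase. Enthalpy is the next kind, and here the step has a 5.6 kcal/mol barrier in enthalpy above the reactant at its lowest located minimum at ωB97M-V/def2-TZVP//B3LYP-D3(BJ)/def2-SVP in the gas phase. Free energy comes next, where the harmonic treatment gives an 8.2 kcal/mol barrier in free energy (harmonic, 1 atm) above the reactant at its lowest located minimum at ωB97M-V/def2-TZVP//B3LYP-D3(BJ)/def2-SVP in the gas phase. Treating the low modes after Grimme, the calculation arrives at a 7.7 kcal/mol barrier in free energy (low modes after Grimme, 1 atm) above the reactant at its lowest located minimum at ωB97M-V/def2-TZVP//B3LYP-D3(BJ)/def2-SVP in the gas phase.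

The standard state of a free energy for a dissolved species is the reference concentration at which that species is counted, a fixed amount of substance in a fixed volume. On that standard state, the harmonic treatment gives an 8.2 kcal/mol barrier in free energy (harmonic, 1 M) above the reactant at its lowest located minimum at ωB97M-V/def2-TZVP//B3LYP-D3(BJ)/def2-SVP in the gas phase. With the low modes after Grimme on that standard state, the step has a 7.7 kcal/mol barrier in free energy (low modes after Grimme, 1 M) above the reactant at its lowest located minimum at ωB97M-V/def2-TZVP//B3LYP-D3(BJ)/def2-SVP in the gas phase.

Then we hold the geometries still and change the level. One set of structures, the saddle point and the minima on both sides as optimised at B3LYP-D3(BJ)/def2-SVP, gives a barrier in electronic energy above the reactant at its lowest located minimum in the gas phase of 6.0 kcal/mol at B3LYP-D3(BJ)/def2-SVP, 8.2 kcal/mol at B3LYP/6-31G(d), 6.2 kcal/mol at M06-2X/6-31G(d), 6.7 kcal/mol at ωB97X-D/6-311+G(d,p) and 8.0 kcal/mol at ωB97M-V/def2-TZVP. Taking the levels in turn against the level of the geometries, going from B3LYP-D3(BJ)/def2-SVP to B3LYP/6-31G(d)//B3LYP-D3(BJ)/def2-SVP, in electronic energy in the gas phase, raises the barrier, counted from the reactant at its lowest located minimum, by 2.2 kcal/mol. Next, going from B3LYP-D3(BJ)/def2-SVP to M06-2X/6-31G(d)//B3LYP-D3(BJ)/def2-SVP, in electronic energy in the gas phase, moves the barrier, counted from the reactant at its lowest located minimum, by 0.2 kcal/mol: the two values count as about the same. Finally, going from B3LYP-D3(BJ)/def2-SVP to ωB97X-D/6-311+G(d,p)//B3LYP-D3(BJ)/def2-SVP, in electronic energy in the gas phase, moves the barrier, counted from the reactant at its lowest located minimum, by 0.7 kcal/mol: the two values count as about the same.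

Where does the step lead? The path has a reaction energy that comes to -25.2 kcal/mol in electronic energy between the minima at the two ends of the path at B3LYP-D3(BJ)/def2-SVP in the gas phase. The step shows a reaction energy that comes to -29.9 kcal/mol in electronic energy between the minima at the two ends of the path at ωB97M-V/def2-TZVP//B3LYP-D3(BJ)/def2-SVP in the gas phase.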